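`CO[c:3]1[cH:5][cH:7]o[cH:8]1.COC[CH:1]=[O:9]`

The bonds to make are C8-C1 and C7-O9, and the double bonds to give up are read off `CO[c:3]1[cH:5][cH:7]o[cH:8]1.COC[CH:1]=[O:9]>>COC[C@@H:1]1[C@@H:8]2O[C@@H:7]([CH:5]=[C:3]2OC)[O:9]1`. The step drawn here, read from left to right, is a hetero-Diels-Alder reaction of a diene with a heterodienophile. On the left stand a furan with a methoxy group on C3 and methoxyacetaldehyde, whose carbonyl carbon C1 carries a hydrogen and a methoxymethyl group. In the furan, C7 and C8 are the two ring carbons bonded to the ring oxygen, and each carries a hydrogen; C7 is bonded to C5, and C8 to C3. C8 takes up the aldehyde carbon C1 in the new carbon-carbon bond C8-C1, and C7 takes up the aldehyde oxygen O9 in the new carbon-oxygen bond C7-O9. C1-O9 drops to a single bond. C8-C3 and C5-C7 each drop to a single bond as well, and C3-C5 rises to a double bond. In the product that double bond carries the methoxy group at C3 and a hydrogen at C5. The right side is one bicyclic molecule: a new six-membered ring of C1, C8, C3, C5, C7 and O9, with the furan oxygen bridging C8 and C7. C1, C7 and C8 are now stereocentres, each with one hydrogen. A reaction energy is the difference between the separate, relaxed molecules of the two sides; all energies are electronic energies in the gas phase; only the level of the energy changes: the geometries are those of B3LYP-D3(BJ)/def2-SVP. From B3LYP-D3(BJ)/def2-SVP to B3LYP-D3(BJ)/def2-TZVP this step's reaction energy goes from -3.0 kcal/mol to 1.3 kcal/mol: a shift of +4.3 kcal/mol; the two levels give the reaction energy opposite signs. Within the class, over 648 counted steps, the median shift is +6.6 kcal/mol, with eight of ten between +4.2 kcal/mol and +7.8 kcal/mol; this step is among those counted and lies inside that span. For a further step in this class, the class's rule gives its reaction energy at B3LYP-D3(BJ)/def2-TZVP as the one at B3LYP-D3(BJ)/def2-SVP plus 6.6 kcal/mol, give or take 2.4 kcal/mol (how far the span above reaches from its median); what the margin covers is the shift's spread among the counted steps, not the error of either level. On this step: -3.0 kcal/mol plus 6.6 kcal/mol gives 3.6 kcal/mol; at B3LYP-D3(BJ)/def2-TZVP the calculation gives 1.3 kcal/mol, a gap of 2.3 kcal/mol, inside the margin. This step's reaction energy is better taken from ωB97M-V/def2-TZVP, which on the same geometries gives -7.5 kcal/mol. In electronic energy the step is therefore downhill, not uphill.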